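`Fc1ccccc1[C@@H:3]([CH3:7])[O:5][CH:4]=[O:8]>>Fc1ccccc1[CH:3]=[CH2:7].[O:5]=[CH:4][OH:8]`

`CC(C)C[C@H:3]([CH3:7])[O:5][CH:4]=[O:8]>>CC(C)C[CH:3]=[CH2:7].[O:5]=[CH:4][OH:8]`

The pair shown is made of two reactions of a single class: each time, from left to right as drawn, an ester pyrolysis (syn elimination of an acid from a carboxylic or carbonic ester).

The single change between the two structures is the group on C3: the 2-fluorophenyl member carries a 2-fluorophenyl ring there, and the isobutyl member carries an isobutyl chain. The left-hand side of each reaction holds one molecule, a formate ester. In it, C3 bears the changed group, a hydrogen, the methyl carbon C7 with its hydrogen H7, and the ester oxygen O5; O5 is joined to the formyl carbon C4, which carries the carbonyl oxygen O8. The right-hand side holds two molecules: an alkene containing C3 and C7, and formic acid containing C4, O5, O8 and H7. In both members, H7-O8 is a new bond on the right-hand side, while H7-C7 and C3-O5 are lost. C7-C3 rises to a double bond, O5-C4 rises to a double bond, and C4-O8 drops to a single bond. On each side the changed group stands directly on C3, an atom whose bonds change: on the ester carbon at the left, on an alkene carbon at the right. The fluorine of the 2-fluorophenyl member stands further off, on the ring carbon next to the one bonded to C3.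

A difference of 1.0 kcal/mol or less is too close to call; above that, the lower reaction energy is the more negative or less positive one; only the level changes; the reaction energies stay electronic and in the gas phase; a reaction energy is, for both members, the difference between the separate, relaxed molecules of the two sides, left-hand side subtracted from right-hand side; the structures of reactants and products were optimised once, at B3LYP-D3(BJ)/def2-SVP, and both levels use them.

The 2-fluorophenyl member has a reaction energy of 18.1 kcal/mol at M06-2X/def2-TZVP, the isobutyl member one of 21.0 kcal/mol; the two differ by 2.9 kcal/mol, with the 2-fluorophenyl member the lower.

Taken at ωB97M-V/def2-TZVP, the reaction energy is 18.3 kcal/mol in the 2-fluorophenyl member's case and 20.8 kcal/mol in the isobutyl member's; the two differ by 2.5 kcal/mol, with the 2-fluorophenyl member the lower.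

The difference, the isobutyl member's reaction energy less the 2-fluorophenyl member's, is what a formal exchange would cost or give: the isobutyl member's reaction forwards together with the 2-fluorophenyl member's backwards.

From M06-2X/def2-TZVP to ωB97M-V/def2-TZVP, +0.2 kcal/mol is the shift of the 2-fluorophenyl member's reaction energy and -0.2 kcal/mol that of the isobutyl member's; that takes the difference from +2.9 kcal/mol to +2.5 kcal/mol: a change of 0.4 kcal/mol.

For 202 counted pairs from 216 reactions of the class, this change of level shifts a reaction energy by 0.3 kcal/mol and the difference within a pair by 0.3 kcal/mol, median sizes; in eight pairs out of ten the difference changes by at most 0.8 kcal/mol; of 122 pairs with a lower member at M06-2X/def2-TZVP, that member is still the lower at ωB97M-V/def2-TZVP in 110, the other one in none, and the call is too close in 12; this pair is one of the pairs counted for the class.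

In the case of one more pair from this class, estimate the difference at ωB97M-V/def2-TZVP by the one at M06-2X/def2-TZVP; eight times out of ten the two lie within 0.8 kcal/mol; the ranking is kept in 110 of 122 ranked pairs; single reaction energies are shifted no more than differences in this class: 0.3 kcal/mol against 0.3 kcal/mol in the median; what is measured is the change of level, not the error of either level.

This pair: a change of 0.4 kcal/mol in the difference, within the 0.8 kcal/mol that covers eight pairs in ten; the 2-fluorophenyl member stays the lower member, at M06-2X/def2-TZVP and at ωB97M-V/def2-TZVP.

How often such an estimate holds was counted on some computed cases of the class; for further cases it may hold less often.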